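`C[C:3](=[O:10])[C:1](c1cccnc1)=[C:8]=[O:9].C[CH:7]=[O:6]`

The one change is the group on C1: a 3-pyridyl group in one member, a 2-furyl group in the other. The 3-pyridyl member is drawn as `C[C:3](=[O:10])[C:1](c1cccnc1)=[C:8]=[O:9].C[CH:7]=[O:6]>>C[C:3]1=[C:1](c2cccnc2)[C:8](=[O:9])[O:6][C@@H:7](C)[O:10]1`, and the 2-furyl member as `C[C:3](=[O:10])[C:1](c1ccco1)=[C:8]=[O:9].C[CH:7]=[O:6]>>C[C:3]1=[C:1](c2ccco2)[C:8](=[O:9])[O:6][C@H:7](C)[O:10]1`. The second reactant, `CC=O`, is the same in both, and so is every atom label.

Where does the varied group stand relative to the reacting atoms? Two bonds form, O10-C7 and C8-O6. The drawn product holds a ring of six atoms. C1 takes part in neither new bond, yet it is a member of that ring, and its own bonds change: C1-C8 drops to a single bond, and C3-C1 rises to a double bond. C8-O6 forms at C8, a direct neighbour of C1. C3, also bonded to C1, carries O10, and O10-C7 forms at that oxygen. At the same time, O10-C3 and C7-O6 each drop to a single bond. The group therefore sits on a reacting atom, one bond away from the carbon of one new bond.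

Three questions are open. How high is the barrier with each group? What does the transition state of each member look like? Where does each step end?

The barrier comes first. For the energies that follow, the level is ωB97M-V/def2-TZVP//B3LYP-D3(BJ)/def2-SVP in the gas phase and the energies are given in electronic energy, unless something else is named; a barrier is counted from the separated molecules. With the group exchanged, from the 2-furyl member to the 3-pyridyl member the barrier in electronic energy above the separated molecules at ωB97M-V/def2-TZVP//B3LYP-D3(BJ)/def2-SVP in the gas phase goes up by 1.1 kcal/mol, from 4.4 kcal/mol to 5.5 kcal/mol.

Now the transition states. For the description of the bonds and atoms, the bond orders are of Wiberg's kind, in the IAO basis and the charges are IAO charges, at B3LYP-D3(BJ)/def2-SVP. In the calculation, the transition state is early in both members.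

How far have O10-C7 and C8-O6 come in each member, how is charge spread over the four atoms that join, and how evenly do the bonds change? Placing the two optimised structures side by side, the two members are about the same in the mean share of their change in bond order that the two forming bonds have made, the charge on O10, the charge on C8, the charge on C7, the charge on O6 and the synchronicity, all at the transition state.

Where does the step end? At the product ring, the reaction energy in electronic energy between the separate, relaxed molecules of the two sides at ωB97M-V/def2-TZVP//B3LYP-D3(BJ)/def2-SVP in the gas phase for the 2-furyl member, -34.8 kcal/mol, and that for the 3-pyridyl member, -35.4 kcal/mol, are about the same.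

The method behind the geometries gives barriers of its own, and there the barrier in electronic energy above the separated molecules at B3LYP-D3(BJ)/def2-SVP in the gas phase for the 2-furyl member, 0.8 kcal/mol, and that for the 3-pyridyl member, 1.6 kcal/mol, are about the same.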